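`[H]/N=[C:9]1\[C-:2](C)[C:5](C)(C)[NH2+:8]1`

The bonds that change lie in a ring of four atoms: C2, C5, N8 and C9. The reactant `[H]/N=[C:9]1\[C-:2](C)[C:5](C)(C)[NH2+:8]1` is drawn with a formal negative charge on C2 and a formal positive charge on N8. C2 carries one methyl group and is joined to C5 and to C9. C5 carries two methyl groups and is joined to C2 and to N8. N8 bears two hydrogen atoms and links C5 to C9. C9 holds, outside the ring, a double bond to an imine nitrogen that carries one hydrogen.

The product `[H]/N=[C:9](\[C:2](C)=[C:5](C)C)[NH2:8]` is an open chain with no formal charges. Reading one structure against the other gives the changes. C5-N8 breaks, and with that the ring opens. C2-C5 rises to a double bond, so that C5 ends as an alkene carbon with its two methyl groups and C2 as the other alkene carbon with its one methyl group. N8 stays on C9 as an amino group, and the imine nitrogen stays where it was. One bond breaks and no new bond forms between atoms that were apart, so the whole step takes place within one molecule.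

Several things stay open after this reading of the drawings. How long is C5-N8 at successive places on the way, and what bond order remains in it? Where on the way does the transition state lie? How high is the barrier? Where does the energy stand once the bond changes are complete? Do the changes run in one stage or in several?

Two conventions are needed for what comes next. On the bonding side, bond orders are Wiberg bond orders in the IAO basis. On the energy side, what follows is electronic energy at B3LYP-D3(BJ)/def2-SVP in the gas phase wherever nothing else is named, with each barrier counted from the minimum at the reactant end of the path.

The path is followed from the closed ring toward the open chain, and the thing to watch is the link between the carbon with two methyl groups and the charged nitrogen. The calculation finds that 24% into the stretch of the path in which the bonds change, the electronic energy at B3LYP-D3(BJ)/def2-SVP in the gas phase stands at 11.9 kcal/mol above the minimum at the reactant end of the path; C5-N8 is 1.83 Å long (bond order 0.64).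

The next thing to locate is the top of the profile. According to the calculation, the transition state comes at 33% of the stretch of the path in which the bonds change. As for the position, judged by how far the bond changes have come, the transition state is early. The calculation gives for the climb a barrier of 12.6 kcal/mol in electronic energy above the minimum at the reactant end of the path at B3LYP-D3(BJ)/def2-SVP in the gas phase. Energies taken on the same geometries give a barrier of 15.0 kcal/mol in electronic energy above the minimum at the reactant end of the path at ωB97M-V/def2-TZVP//B3LYP-D3(BJ)/def2-SVP in the gas phase.

The question of the sequence of changes comes next, and the calculation finds that along the path the bonds change in one stage. The calculation also finds that C5-N8 reaches half of its change at 39% of the stretch of the path in which the bonds change.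

What remains is the far end of the stretch, where the ring has opened and N8 hangs on C9 alone; the distance between C5 and N8 and the energy are again the things to look at. The calculation finds that 100% into the stretch of the path in which the bonds change, the electronic energy at B3LYP-D3(BJ)/def2-SVP in the gas phase stands at -9.3 kcal/mol above the minimum at the reactant end of the path; C5-N8 is 2.43 Å long (bond order 0.06).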